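Which groups sit on the reacting atoms? The drawing settles it: `O=Cc1cc[c:2]([O:7]/[CH:6]=[N:8]/c2ccccc2)cc1>>O=Cc1cc[c:2]([N:8](c2ccccc2)[CH:6]=[O:7])cc1`.

The step drawn here, read from left to right, is a Chapman rearrangement.

What is the molecule on the left? C2 is a carbon of a benzene ring, and an aldehyde group stands para to it. The two ring carbons flanking C2 each carry one hydrogen. O7 sits on C2 and links it to C6, a carbon with one hydrogen of its own. N8 is the other neighbour of C6, and a phenyl ring sits on N8. With O7 and N8 both on C6, this molecule is an imidate, and the aldehyde-bearing ring stands on its oxygen end.

What is the molecule on the right? It is a formamide and an isomer of the imidate. C6 bears O7 as its carbonyl oxygen and N8 as its amide nitrogen. N8 has C6, C2 and a carbon of the phenyl ring as neighbours, and thus carries two aryl rings.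

Which bonds are new, and which are gone? C2-N8 forms, a new bond between the ring carbon and the nitrogen. C2-O7 breaks, and O7 has no bond to the ring on the right. O7-C6 rises to a double bond. C6-N8 drops to a single bond.

How many neighbours do the two heteroatoms have on each side? O7 has two on the left and one on the right. N8 has two on the left and three on the right.

One set of geometries, optimised at B3LYP-D3(BJ)/def2-SVP, serves both levels; electronic energies in the gas phase are used throughout; each reaction energy is taken between the reactant and the product, each at its lowest located minimum.

This step's reaction energy is -17.9 kcal/mol at B3LYP-D3(BJ)/def2-SVP and -17.5 kcal/mol at ωB97M-V/def2-TZVP: a shift of +0.4 kcal/mol.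

Within the class, over 151 counted steps, shifts run from 0.0 kcal/mol to +2.1 kcal/mol in eight cases of ten, with a median of +1.2 kcal/mol; this step, one of those counted, lies inside that span.

As to a further step of the class, its reaction energy at B3LYP-D3(BJ)/def2-SVP plus 1.2 kcal/mol stands for the one at ωB97M-V/def2-TZVP, give or take 1.2 kcal/mol, that span's farthest reach from its median; it is the shift's spread that the margin measures: how near either level comes to the true value is another matter.

Worked on this step, -17.9 kcal/mol plus 1.2 kcal/mol makes -16.7 kcal/mol, where ωB97M-V/def2-TZVP gives -17.5 kcal/mol, 0.8 kcal/mol away, inside the margin.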